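`O=C1CC[N+:1](=[CH2:4])[N-:9]1.CCC[CH:7]=[CH2:2]>>CCC[C@H:7]1[CH2:4][N:1]2CCC(=O)[N:9]2[CH2:2]1`

`O=C1CC[N+:1](=[CH2:4])[N-:9]1.C1CC([CH:7]=[CH2:2])C1>>O=C1CC[N:1]2[CH2:4][C@@H:7](C3CCC3)[CH2:2][N:9]12`

The two reactions drawn here belong to one class: read from left to right, each is a 1,3-dipolar cycloaddition of an azomethine imine to an alkene.

The propyl member and the cyclobutyl member start from the same azomethine imine, `[CH2:4]=[N+:1]1CCC(=O)[N-:9]1`. Its ring has five atoms: a carbonyl carbon, two methylene carbons and two nitrogens. The ring nitrogen N1 carries the formal plus charge and holds a methylene, C4, by a double bond. The neighbouring nitrogen, N9, is bonded to the carbonyl carbon and carries the formal minus charge. The partner in each member is a terminal alkene, with a methylene end, C2, double-bonded to C7. The same bonds change in both members. C4-C7 forms and N9-C2 forms. C4-N1 drops to a single bond, and C7-C2 drops to a single bond. The one group that is changed sits on C7, an atom that gains a bond. It is a propyl chain in the propyl member and a cyclobutyl ring in the cyclobutyl member. That ring has four carbons and joins the alkene through one of them. The propyl member gives `CCC[C@H:7]1[CH2:4][N:1]2CCC(=O)[N:9]2[CH2:2]1`, and the cyclobutyl member gives `O=C1CC[N:1]2[CH2:4][C@@H:7](C3CCC3)[CH2:2][N:9]12`. In each product, the original ring and a new ring of five atoms share the nitrogen-nitrogen bond. The new ring runs through N1, C4, C7, C2 and N9, and the group stays on C7.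

The barriers are given in electronic energy, in the gas phase; both members' barriers are counted from the separated molecules; at 1.0 kcal/mol or less a gap counts as too close to call; the geometries come from B3LYP-D3(BJ)/def2-SVP for both levels. Each member's transition state is the endo one; the exo paths are not compared here.

At B3LYP-D3(BJ)/def2-SVP one finds a barrier of 7.2 kcal/mol for the propyl member and of 6.1 kcal/mol for the cyclobutyl member; the gap is 1.1 kcal/mol, and the lower barrier is the cyclobutyl member's.

At B3LYP-D3(BJ)/def2-TZVP the barrier is 11.5 kcal/mol for the propyl member and 10.7 kcal/mol for the cyclobutyl member: the two lie 0.8 kcal/mol apart, too close to call.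

The propyl member's barrier moves by +4.3 kcal/mol from B3LYP-D3(BJ)/def2-SVP to B3LYP-D3(BJ)/def2-TZVP, the cyclobutyl member's by +4.6 kcal/mol; the cyclobutyl member's barrier less the propyl member's makes a gap of -1.1 kcal/mol before the change and of -0.8 kcal/mol after, a move of 0.3 kcal/mol.

Across 66 counted pairs of 96 reactions in this class, 4.6 kcal/mol is the median size of a barrier's move and 0.4 kcal/mol that of a gap's; eight of ten gaps move by 0.7 kcal/mol or less; where the gap is called at B3LYP-D3(BJ)/def2-SVP, in 42 pairs, the order holds at B3LYP-D3(BJ)/def2-TZVP in 38, turns in none and is too close to call in 4; this pair is among those counted.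

For a further pair of this class, the gap at B3LYP-D3(BJ)/def2-SVP carries over to B3LYP-D3(BJ)/def2-TZVP as it is, within 0.7 kcal/mol in eight cases of ten; against a gap's 0.4 kcal/mol, a barrier's own median move is 4.6 kcal/mol: twice as much or more; these numbers leave aside how near either level comes to the truth.

The gap of this pair moves by 0.3 kcal/mol, which lies within the 0.7 kcal/mol that covers eight cases of ten; the order of the two is called at B3LYP-D3(BJ)/def2-SVP and too close to call at B3LYP-D3(BJ)/def2-TZVP.

How often such an estimate holds was counted on some computed cases of the class; for further cases it may hold less often.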